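I start at the reactant end of the path, with the structures. The step as drawn is `CC[C:9](C)=[N+:1]=[N-:7].COC(=O)C[C:6]#[CH:8]>>CC[C@@:9]1(C)[N:1]=[N:7][CH:8]=[C:6]1CC(=O)OC`

As drawn, from left to right, this step is a 1,3-dipolar cycloaddition of a diazo compound to an alkyne.

I take the diazo compound on its own: `CC[C:9](C)=[N+:1]=[N-:7]`. C9 carries a methyl group and an ethyl group. C9 is joined to N1 by a double bond, and N1 is joined to N7, the terminal nitrogen. The formal charges are plus on N1 and minus on N7.

Now the alkyne: `COC(=O)C[C:6]#[CH:8]`. C6 and C8 are its two triply bonded carbons. C8 is the terminal one and holds a hydrogen. C6 carries a methylene group, and that methylene group is joined to the methyl ester group.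

Then the right side: `CC[C@@:9]1(C)[N:1]=[N:7][CH:8]=[C:6]1CC(=O)OC`. I read the ring off it. C9 is bonded to C6 and to N1. N1 is double-bonded to N7. N7 is singly bonded to C8, and C8 is double-bonded to C6. The diazo compound brings three ring atoms: C9, N1 and N7. The alkyne brings two: C6 and C8. That makes a ring of five atoms.

So two bonds must form: C9-C6 and N7-C8. C9-N1 drops to a single bond. C6-C8 is drawn triple on the left and double on the right. On the right C9 has four single bonds: to the methyl group, the ethyl group, N1 and C6. C8 keeps its hydrogen. The ester group stays as drawn. I commit to that list and leave the drawing.

Now I need numbers, and a convention for them: unless something else is named, barriers are counted from the complex of the two partners and given in electronic energy, in the gas phase, at B3LYP-D3(BJ)/def2-SVP. For the bonds, bond orders are Wiberg bond orders in the IAO basis and charges are IAO charges.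

The two new bonds are what I watch. Where do C9-C6 and N7-C8 stand on the climb? At 26% of the stretch of the path in which the bonds change, the electronic energy at B3LYP-D3(BJ)/def2-SVP in the gas phase is 15.9 kcal/mol above the complex of the two partners, with C9-C6 at 2.39 Å (bond order 0.21), N7-C8 at 2.35 Å (0.21).

Where does the transition state lie? The transition state is reached at 31% of the stretch of the path in which the bonds change.

How high is it? The calculation finds a barrier of 16.3 kcal/mol at B3LYP-D3(BJ)/def2-SVP in the gas phase, in electronic energy, above the complex of the two partners. Beside that stands a barrier of 17.7 kcal/mol at ωB97M-V/def2-TZVP//B3LYP-D3(BJ)/def2-SVP in the gas phase, in electronic energy, above the complex of the two partners.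

How far have the two forming bonds come there? The two forming bonds have made 25% of their change in bond order at the transition state, on average: by that measure (under 40% early, over 60% late) it is early; where it lies on the way, in per cent of the stretch, is another measure.

Along the path the bonds change in one stage.

I go on over the top and look at C9-C6 and N7-C8 again. At 51% of the stretch of the path in which the bonds change, the electronic energy at B3LYP-D3(BJ)/def2-SVP in the gas phase is 9.3 kcal/mol above the complex of the two partners, with C9-C6 at 2.08 Å (bond order 0.56), N7-C8 at 2.09 Å (0.52). The path goes on beyond the point at 51% of that stretch: the energy there is still 60.6 kcal/mol above the minimum at the product end of the path. The step comes with a reaction energy of -51.3 kcal/mol at B3LYP-D3(BJ)/def2-SVP in the gas phase, in electronic energy, between the minima at the two ends of the path.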